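Read as drawn, the reaction `[c:6]1([O-:2])n2c(cnc2c(nn1)-c1ccccc1)Br.C([CH2:7][Cl:4])(NC)=O>>c1(-c2ccccc2)c2ncc(Br)n2[c:6](nn1)[O:2][CH2:7]C(NC)=O.[Cl-:4]` sets an oxygen with a formal negative charge, O2, on the ring carbon C6, which is bonded to two ring nitrogens, one of them the bridgehead nitrogen. The other partner carries its reacting carbon, C7, as a methylene group between the chlorine Cl4 and the carbonyl carbon of the methylamide group. The bromine and the phenyl group stand on other ring carbons, neither of them bonded to C6. In kind, the step is a halide displacement at carbon by an aryloxide. O2-C7 forms and C7-Cl4 breaks. O2-C6 is drawn as a single bond on both sides.

What does the saddle point look like? How are O2, C7 and Cl4 arranged there, and how long are the two reacting bonds? The optimised structure has lengths of 1.86 Å for O2-C7 and 2.41 Å for C7-Cl4 in the transition structure, with O2-C7-Cl4 at 175° at the saddle point. For scale, the structures on the two sides of the step have C7-Cl4 measuring 1.79 Å at the path's reactant end and an O2-C7 distance of 1.44 Å at the product end.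

What are the bond orders of these bonds, and what of the bond between the oxygen and the ring? In what comes next, GFN2-xTB gave charges and Wiberg bond orders. The calculation shows an O2-C7 bond order of 0.44 at the saddle point and a C7-Cl4 bond order of 0.37. The link from O2 to the ring carbon has an O2-C6 bond order of 1.37.

Which partner gives electrons? The substrate has given up charge at the transition state, and the chloroacetamide has taken up charge at the saddle point.

How high is this saddle point, and where do the products stand? Turning to the energies, counting starts at the separate molecules, with gas-phase free energy (low modes after Grimme, at 298 K and 1 atm), except where stated. A neural network potential named OrbMol v2 yielded the energies and structures. The calculation gives the step a 26.2 kcal/mol barrier. The same step has a reaction energy of 25.1 kcal/mol, between the isolated, relaxed molecules of both sides. The path began from a single starting conformer. The potential imitates ωB97M-V/def2-TZVPD.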